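`C[C:7]([CH:9]=[CH2:6])=[CH2:3].COC(=O)[CH:8]=[CH2:2]`

Both reactions join the same ester partner, `[CH2:2]=[CH:8]C(=O)OC`, to a diene with the same carbon chain, C3, C7, C9, C6. In each, two bonds form, C6-C2 and C3-C8, and a ring of six atoms closes. Within that ring C7-C3 drops to a single bond, as do C6-C9 and C2-C8, while C9-C7 rises to a double bond. Each member's transition state is endo, with the ester carbonyl group s-cis to the reacting C2-C8 double bond and the reacting atoms forming a ring of six atoms.

One thing differs: the group on C7. The methyl member starts from `[CH2:6]=[CH:9][C:7](=[CH2:3])C`, the methoxy member from `[CH2:6]=[CH:9][C:7](=[CH2:3])OC`. C7 is itself a reacting atom: it takes part in neither new bond, yet two of the bonds that change meet there, and it stands directly next to C3, one end of the forming C3-C8.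

Several questions are open. How high is the barrier with each group? Does the change at C7 show up at C3-C8, the forming bond nearest to it, or at C6-C2, at the other end of the diene? Where does each reaction end?

For the barriers, energies are given in electronic energy at ωB97M-V/def2-TZVP//B3LYP-D3(BJ)/def2-SVP in the gas phase, unless something else is named, and a barrier is counted from the separated molecules. In the calculation, from the methyl member to the methoxy member the barrier in electronic energy above the separated molecules at ωB97M-V/def2-TZVP//B3LYP-D3(BJ)/def2-SVP in the gas phase goes up by 2.4 kcal/mol, from 17.1 kcal/mol to 19.5 kcal/mol.

Take the methyl member, with C3-C8 beside the group and C6-C2 at the other end of the diene: how long is each at the saddle point? C3-C8 at the transition state of the methyl member, 2.42 Å, is longer than C6-C2, 2.11 Å. To follow how far a bond has come, note that by bond order is meant the Wiberg bond order in the IAO basis, at B3LYP-D3(BJ)/def2-SVP. At the transition state of the methyl member, C6-C2 is further along than C3-C8. Turning to the other group, C3-C8 at the transition state of the methoxy member, 2.40 Å, is longer than C6-C2, 2.09 Å.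

Set beside each other, the two members are about the same in the C6-C2 distance, the C3-C8 distance, the mean share of their change in bond order that the two forming bonds have made and the synchronicity, all at the transition state. Where on the path does each saddle point sit? The transition state is early in both members.

The last question is where the step ends. With the ring closed, the reaction energy in electronic energy between the separate, relaxed molecules of the two sides at ωB97M-V/def2-TZVP//B3LYP-D3(BJ)/def2-SVP in the gas phase for the methyl member, -46.8 kcal/mol, and that for the methoxy member, -46.6 kcal/mol, are about the same. The geometry optimisation's own energies complete the comparison: the barrier in electronic energy above the separated molecules at B3LYP-D3(BJ)/def2-SVP in the gas phase for the methyl member, 9.6 kcal/mol, is lower than that for the methoxy member, 11.9 kcal/mol.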